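I begin with the drawing: `COC(=O)[N-:7]/[N+:2](C)=[N:9]/C.FC[C:4]#[CH:6]>>COC(=O)[N:7]1[N:2](C)[N:9](C)[C:4](CF)=[CH:6]1`.

Two bonds have to form: N9-C4 and N7-C6. No bond marked in the drawing breaks outright. N9-N2 is drawn double and drops to a single bond. C4-C6 is drawn triple and ends as a double bond. N2-N7 is drawn single on both sides. I trace the new ring: N7, N2, N9, C4, C6, and back to N7. The product ring has five atoms.

As drawn, from left to right, this step is a 1,3-dipolar cycloaddition of an azimine to an alkyne.

I sort the atoms next. Partner A is `C/[N:9]=[N+:2](\C)[N-:7]C(=O)OC`, which bears N2, N7 and N9, and partner B is `[CH:6]#[C:4]CF`, which bears C4 and C6. Partner A brings three nitrogens in a row. N7 carries the formal minus charge and N2 the formal plus charge. N7 also carries the methoxycarbonyl group. N2 and N9 each carry a methyl group. In partner B, C4 carries the fluoromethyl group and C6 carries a hydrogen.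

That gives me my questions. How long are the new contacts at the transition state? How far has each bond moved? Where on the path does that point lie? How high is it, and where does the step end?

I go to the geometry. The optimised structure has N9-C4 at 2.21 Å and N7-C6 at 2.11 Å at the transition state. For scale, the finished ring has N9-C4 at 1.41 Å at the product end of the path and N7-C6 at 1.43 Å.

Now the bond orders. By bond order is meant the Wiberg bond order in the IAO basis, by charge the IAO charge, at B3LYP-D3(BJ)/def2-SVP. In the calculation, the bond order of N9-C4 at the transition state, 0.31, and that of N7-C6, 0.34, are about the same. The bonds already present in the partners show an N9-N2 bond order of 1.36 at the transition state, an N2-N7 bond order of 1.23 and a C4-C6 bond order of 2.46.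

How far has each new bond come? N9-C4 has made 28% of its change in bond order, and N7-C6 has made 33% of its change in bond order. Where does that place the point on the path? The transition state is early. Do the bonds change in separate stages? Along the path the bonds change in one stage, with a synchronicity of 0.92 at the transition state.

Now I turn to the energy. The level is ωB97M-V/def2-TZVP//B3LYP-D3(BJ)/def2-SVP in the gas phase and the energies are given in free energy (harmonic, 1 M), unless something else is named; a barrier is counted from the complex of the two partners. The step costs a 19.8 kcal/mol barrier in free energy (harmonic, 1 M) above the complex of the two partners at ωB97M-V/def2-TZVP//B3LYP-D3(BJ)/def2-SVP in the gas phase.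

What does it take to bend each partner into shape? The electronic distortion energy of partner A at B3LYP-D3(BJ)/def2-SVP in the gas phase, 10.0 kcal/mol, and that of partner B, 9.3 kcal/mol, are about the same. And how strongly do the bent partners attract each other? For that I have an electronic interaction energy of -15.0 kcal/mol between the two distorted partners at the transition state at B3LYP-D3(BJ)/def2-SVP in the gas phase.

Which pairing of frontier orbitals has the narrower gap? The gap from the HOMO of partner A to the LUMO of partner B at B3LYP-D3(BJ)/def2-SVP, 6.5 eV, is larger than the gap from the HOMO of partner B to the LUMO of partner A at B3LYP-D3(BJ)/def2-SVP, 6.1 eV.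

Where does the step end? For the finished ring, the calculation has a reaction energy in free energy (harmonic, 1 M) between the minima at the two ends of the path at ωB97M-V/def2-TZVP//B3LYP-D3(BJ)/def2-SVP in the gas phase that comes to -42.7 kcal/mol.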